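`CC(C)O[CH2:1][CH2:4][Se@:6](C)=[O:8]>>CC(C)O[CH:1]=[CH2:4].C[Se:6][OH:8]`

`CC(=O)N[CH2:1][CH2:4][Se@@:6](C)=[O:8]>>CC(=O)N[CH:1]=[CH2:4].C[Se:6][OH:8]`

The two reactions shown share their class: either one, taken from left to right as drawn, is a selenoxide syn elimination.

The single change between the two structures is the group on C1: an isopropoxy group, joined through its oxygen, in the isopropoxy member, and an acetamido group, joined through its nitrogen, in the acetamido member. The left-hand side of each reaction holds one molecule, a selenoxide in which C1 and C4 link that group to Se6, and Se6 carries a methyl group and doubly bonded O8. The right-hand side holds two molecules: an alkene of C1 and C4, and a selenium compound in which Se6 bears the methyl group and O8, and O8 bears the former H1. In both members, H1-O8 is the new bond, H1-C1 and C4-Se6 are gone, C1-C4 rises to a double bond, and Se6-O8 drops to a single bond. On the left-hand side the changed group stands on C1, an atom whose bonds change, next to C4, with Se6 and O8 further off. On the right-hand side it stands on C1 of the alkene.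

Reaction energies are ranked with their signs, the more negative being the lower, and not ranked at 1.0 kcal/mol or less apart; either member's reaction energy is a difference between the separate, relaxed molecules of the two sides: right-hand side less left-hand side; neither the kind of energy nor the medium changes: each number is an electronic reaction energy in the gas phase; reactants and products keep the structures optimised at B3LYP-D3(BJ)/def2-SVP, at whichever level their energy is computed.

At B3LYP-D3(BJ)/def2-SVP the reaction energy of the isopropoxy member is -0.5 kcal/mol and that of the acetamido member 0.1 kcal/mol: a difference of 0.6 kcal/mol, too close to call.

At ωB97M-V/def2-TZVP the isopropoxy member shows a reaction energy of -0.6 kcal/mol, the acetamido member one of 0.6 kcal/mol: the isopropoxy member is lower in reaction energy by 1.2 kcal/mol.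

The difference, the acetamido member's reaction energy less the isopropoxy member's, is itself a reaction energy: that of a formal exchange, the acetamido member's reaction run forwards and the isopropoxy member's run backwards.

As the level changes, the isopropoxy member's reaction energy shifts by -0.1 kcal/mol, the acetamido member's by +0.5 kcal/mol; the difference reads +0.6 kcal/mol at B3LYP-D3(BJ)/def2-SVP and +1.2 kcal/mol at ωB97M-V/def2-TZVP and so changes by 0.6 kcal/mol.

For this class the count runs over 60 pairs, which draw on 61 reactions: the median shift of a reaction energy is 0.5 kcal/mol in size, the median change of a difference 0.6 kcal/mol; eight in ten differences change by 1.5 kcal/mol or less; a lower member is named at B3LYP-D3(BJ)/def2-SVP in 45 pairs; at ωB97M-V/def2-TZVP that member stays lower in 36, gives way in none, and the call is too close in 9; this pair is one of the pairs counted for the class.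

If a pair is a new one of this class, carry the difference at B3LYP-D3(BJ)/def2-SVP over unchanged; eight times out of ten the difference at ωB97M-V/def2-TZVP lies within 1.5 kcal/mol of that; the ranking is kept in 36 of 45 ranked pairs; for a single reaction energy the median shift, 0.5 kcal/mol, is not above the 0.6 kcal/mol by which a difference changes; the counts compare one setting with the other and give no verdict on either level.

Held against that rule, this pair's difference changes by 0.6 kcal/mol, within the rule's 1.5 kcal/mol; at B3LYP-D3(BJ)/def2-SVP no lower member can be named, while at ωB97M-V/def2-TZVP the isopropoxy member lies lower.

How often such an estimate holds was counted on some computed cases of the class; for further cases it may hold less often.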